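`CO[C@H:5]1[C:2](=O)[CH:9]=[C:8]1C1CCCC1`

Which bonds have to be broken and made among C2, C5, C8 and C9 in `CO[C@H:5]1[C:2](=O)[CH:9]=[C:8]1C1CCCC1>>CO/[CH:5]=[C:8](/C1CCCC1)[CH:9]=[C:2]=O`? The step drawn here, read from left to right, is an electrocyclic ring opening of a cyclobutenone to a vinylketene.

What does the reactant hold? Its four labelled carbons make up a ring of four atoms, running C5, C2, C9, C8 and back to C5. C2 is the carbonyl carbon: it bears a doubly bonded oxygen and is singly bonded to C5 and to C9. C9 bears one hydrogen and is doubly bonded to C8. C8 bears a cyclopentyl group and is singly bonded to C5. C5 bears a methoxy group and one hydrogen, and it is the one stereocentre of the molecule, drawn with a defined configuration.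

Which bonds change? One bond breaks, C2-C5, and that opens the ring. C2-C9 rises to a double bond. C8-C5 rises to a double bond. C9-C8 drops to a single bond. The methoxy group, the cyclopentyl group and the two hydrogens stay on the carbons that bore them in the reactant.

What is new in the product, `CO/[CH:5]=[C:8](\[CH:9]=[C:2]=O)C1CCCC1`? It is an open chain. C2 now bears two double bonds, one to its oxygen and one to C9. C5 now bears the methoxy group, one hydrogen and a double bond to C8, and its stereocentre is gone. As drawn, the methoxy group stands trans to the cyclopentyl group across that double bond.

Electronic energies in the gas phase, barriers from the reactant at its lowest located minimum; both levels on geometries from B3LYP-D3(BJ)/def2-SVP. This step's barrier is 37.1 kcal/mol at B3LYP-D3(BJ)/def2-SVP and 34.5 kcal/mol at B3LYP-D3(BJ)/def2-TZVP: it moves by -2.6 kcal/mol. For that change the class's median is -1.3 kcal/mol over 578 steps computed alike; eight of ten lie between -2.1 kcal/mol and -0.7 kcal/mol; this step lies under the lower end of that span. For a next step of this class computed alike: add the class's median to the barrier at B3LYP-D3(BJ)/def2-SVP and allow for 0.8 kcal/mol: so near the sum came to the barrier at B3LYP-D3(BJ)/def2-TZVP in eight of ten or more of these steps. For this step the sum did not come within the allowance: 35.8 kcal/mol, 1.3 kcal/mol from its barrier at B3LYP-D3(BJ)/def2-TZVP.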